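Which end of this ylide bonds to the methoxy-bearing carbon of the alkyne?

Let us go slowly and begin with the drawing, `C/[N+:5]([CH2-:8])=[CH:2]/C.CO[C:1]#[C:9]C>>CO[C:1]1=[C:9](C)[C@@H:2](C)[N:5](C)[CH2:8]1`. In the ylide, `C/[N+:5]([CH2-:8])=[CH:2]/C`, the nitrogen N5 carries a methyl group and the formal positive charge, and it stands between two carbons. C8 is a bare methylene end with the formal negative charge. C2 bears one hydrogen and a methyl group, and it is joined to N5 by the drawn double bond. In the alkyne, `CO[C:1]#[C:9]C`, C1 carries the methoxy group and C9 carries a methyl group. Both ends of the triple bond are substituted, and the two ends of the ylide differ by one methyl group.

Two ends meet two ends, so there are exactly two pairings. On the methoxy-bearing carbon at unsubstituted carbon path, C8-C1 and C2-C9 form, and the product is `CO[C:1]1=[C:9](C)[C@@H:2](C)[N:5](C)[CH2:8]1`. On the methoxy-bearing carbon at substituted carbon path, C2-C1 and C8-C9 form, and the product is `CO[C:1]1=[C:9](C)[CH2:8][N:5](C)[C@H:2]1C`. Each product is a ring of five atoms holding N5, C2, C8, C1 and C9. In each, C2-N5 drops to a single bond and C1-C9 drops from a triple to a double bond. The two products differ in which alkyne carbon sits next to C2: C9 with its methyl group in the one, C1 with its methoxy group in the other.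

What can be argued from the drawing alone? The forecaster reasoned that the ylide would react through its filled orbital and the empty orbital of the alkyne. It reasoned that the methoxy group would put the larger coefficient of that empty orbital on C1. The forecaster thought that the methyl group on C2 would push the larger coefficient of the filled orbital toward C8. C8 was also expected to behave most like a bare carbanion. Joining C8 to C1 would then pair large with large, and the rival pairing would set small against large. The forecaster judged that this electronic preference would decide the matter. The forecaster expected that the path placing the methoxy-bearing carbon at the unsubstituted carbon would have the lower barrier.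

Now the energies. The setting, unless another is named: electronic energy, ωB97M-V/def2-TZVP//B3LYP-D3(BJ)/def2-SVP, the gas phase, with a barrier measured from the separated molecules. The blind forecast that the methoxy-bearing carbon at unsubstituted carbon path would have the lower barrier does not hold: the barrier in electronic energy above the separated molecules at ωB97M-V/def2-TZVP//B3LYP-D3(BJ)/def2-SVP in the gas phase on the methoxy-bearing carbon at unsubstituted carbon path, 2.6 kcal/mol, and that on the methoxy-bearing carbon at substituted carbon path, 3.1 kcal/mol, are about the same. Put as a single gap, the barrier in electronic energy above the separated molecules at ωB97M-V/def2-TZVP//B3LYP-D3(BJ)/def2-SVP in the gas phase of the methoxy-bearing carbon at substituted carbon path and that of the methoxy-bearing carbon at unsubstituted carbon path lie 0.5 kcal/mol apart, which counts as about the same. The methoxy-bearing carbon at unsubstituted carbon path and the methoxy-bearing carbon at substituted carbon path lie too close to name a winner.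

So let us look inside the two transition states, where the reacting atoms form a ring of five atoms on each path. By bond order is meant the Wiberg bond order in the IAO basis, at B3LYP-D3(BJ)/def2-SVP. Take the pairing of C8 with C1 and C2 with C9: C2-C9 stands at 15% of its change in bond order at the transition state of the methoxy-bearing carbon at unsubstituted carbon path, and C8-C1 stands at 21% of its change in bond order. That structure comes with a synchronicity of 0.84 at the transition state of the methoxy-bearing carbon at unsubstituted carbon path.

Turn now to the rival pairing: C2-C1 stands at 21% of its change in bond order at the transition state of the methoxy-bearing carbon at substituted carbon path, and C8-C9 stands at 17% of its change in bond order. Alongside these stands a synchronicity of 0.89 at the transition state of the methoxy-bearing carbon at substituted carbon path.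

Set the two structures side by side: the mean share of their change in bond order that the two forming bonds have made at the transition state of the methoxy-bearing carbon at unsubstituted carbon path, 18%, and that at the transition state of the methoxy-bearing carbon at substituted carbon path, 19%, are about the same. As for their place on the way from reactants to products, the transition state is early in both paths.

And what of the two rings once they are closed? The reaction energy in electronic energy between the separate, relaxed molecules of the two sides at ωB97M-V/def2-TZVP//B3LYP-D3(BJ)/def2-SVP in the gas phase on the methoxy-bearing carbon at unsubstituted carbon path, -92.4 kcal/mol, and that on the methoxy-bearing carbon at substituted carbon path, -92.0 kcal/mol, are about the same.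

One more look at the barriers, this time from the geometry optimisation: the barrier in electronic energy above the separated molecules at B3LYP-D3(BJ)/def2-SVP in the gas phase on the methoxy-bearing carbon at unsubstituted carbon path, 0.3 kcal/mol, and that on the methoxy-bearing carbon at substituted carbon path, 0.7 kcal/mol, are about the same.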